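For the reaction `C[C:9]1(C)[N:5]=[N:6][C:2](CC(F)F)(CC(F)F)[S:3]1>>C[C:9](C)=[S+:3][C-:2](CC(F)F)CC(F)F.[N:5]#[N:6]`, which bonds have to be made and broken, what barrier does the step have in two kinds of calculation, and what is to be allowed for on a next step of its class?

C9-N5 and N6-C2 are the two bonds that have to be broken, and no bond between two previously unbonded atoms has to be made.

As drawn, from left to right, this step is a loss of dinitrogen from a 2,5-dihydro-1,3,4-thiadiazole to a reactive thiocarbonyl ylide, which goes on to a thiirane in the Barton-Kellogg olefination.

The reactant is a five-membered ring in which S3 joins C9 to C2 and a double bond joins N5 to N6. C9 bears two methyl groups, and its ring bonds go to N5 and S3. C2 has its ring bonds to N6 and S3 and carries two difluoroethyl groups; in each of them a methylene stands on C2, and the outer carbon holds two fluorine atoms and one hydrogen. N5 and N6 carry no substituent, and the reactant has no formal charge.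

One product is dinitrogen, `[N:5]#[N:6]`, made of N5 and N6, and N5-N6 rises to a triple bond. The other product, `C[C:9](C)=[S+:3][C-:2](CC(F)F)CC(F)F`, is an open chain with S3 between C9 and C2. C9-S3 rises to a double bond, S3 bears a formal positive charge, and C2 bears a formal negative charge, with S3 and the two methylene carbons as its three neighbours.

The geometries come from B3LYP-D3(BJ)/def2-SVP; the barriers, electronic energies in the gas phase, count from the reactant at its lowest located minimum.

At B3LYP-D3(BJ)/def2-SVP this step's barrier is 30.7 kcal/mol, at B3LYP-D3(BJ)/def2-TZVP 25.4 kcal/mol: a move by -5.3 kcal/mol.

The median move among 36 steps of its class computed alike is -4.2 kcal/mol; eight of ten of those steps lie between -5.2 kcal/mol and -3.7 kcal/mol: this step lies under the lower end of that span.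

For a next step of this class computed alike, add the class's median to its barrier at B3LYP-D3(BJ)/def2-SVP and allow 1.0 kcal/mol either way for the barrier at B3LYP-D3(BJ)/def2-TZVP: for eight of ten or more of the counted steps the allowance was enough.

Taken as it is, this step's barrier at B3LYP-D3(BJ)/def2-SVP misses the one at B3LYP-D3(BJ)/def2-TZVP by 5.3 kcal/mol; with the median added the sum reads 26.5 kcal/mol and misses by 1.1 kcal/mol: outside the allowance.

This step is one of the 36 steps counted.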